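What changes in `CN(C)[C@H]1C[C@H:3]2[CH:8]=[CH:4][C@@H:1]1[N:9]=[N:6]2>>CN(C)[C@H]1C[CH:3]=[CH:8][CH:4]=[CH:1]1.[N:6]#[N:9]`, and what margin do I keep when one calculation of a step like it stands in for another?

Two bonds have to break, C3-N6 and N9-C1, and the bonds to be made are extra bonds between atoms that are already neighbours. As drawn, from left to right, this step is a retro-Diels-Alder loss of dinitrogen from the bicyclic adduct of an azine and an alkene.

Take the reactant `CN(C)[C@H]1C[C@H:3]2[CH:8]=[CH:4][C@@H:1]1[N:9]=[N:6]2` atom by atom. It is a bicyclic molecule: a six-membered carbon ring spanned by a bridge of two nitrogen atoms. The bridgehead carbons are C1 and C3, and each carries one hydrogen. N9 is bonded to C1, N6 is bonded to C3, and a double bond joins the two nitrogens. Two carbon paths link the bridgeheads. One is the double bond C4-C8, with C4 bonded to C1 and C8 bonded to C3. The other has a methylene group on C3 and, on C1, a ring carbon that bears the dimethylamino group and one hydrogen.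

On the product side the two nitrogens form a separate molecule, dinitrogen `[N:6]#[N:9]`, and N6-N9 rises to a triple bond. The other molecule is the cyclohexadiene `CN(C)[C@@H]1[CH:1]=[CH:4][CH:8]=[CH:3]C1`. In it C3-C8 rises to a double bond, C1-C4 rises to a double bond, and C4-C8 drops to a single bond.

One set of geometries, optimised at B3LYP-D3(BJ)/def2-SVP, serves both levels; all energies are electronic energies in the gas phase; by reaction energy is meant the difference between the separate, relaxed molecules of the two sides. From B3LYP-D3(BJ)/def2-SVP to B3LYP-D3(BJ)/def2-TZVP this step's reaction energy goes from -36.3 kcal/mol to -41.7 kcal/mol; that is a shift of -5.4 kcal/mol. Over 538 counted steps of this class, shifts run from -6.4 kcal/mol to -5.3 kcal/mol in eight cases of ten, with a median of -5.9 kcal/mol; this step is among those counted and lies inside that span. With a further step of this class in hand, the estimate of the reaction energy at B3LYP-D3(BJ)/def2-TZVP is the value at B3LYP-D3(BJ)/def2-SVP less 5.9 kcal/mol, with a margin of 0.6 kcal/mol, that span's farthest reach from its median; the margin tells how well the one level can stand in for the other in this class, not how accurate either is. For this step the rule yields -36.3 kcal/mol less 5.9 kcal/mol, that is -42.2 kcal/mol; at B3LYP-D3(BJ)/def2-TZVP the calculation gives -41.7 kcal/mol; 0.5 kcal/mol apart, inside the margin.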